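The bonds that have to be made and broken can be read from the labels in `CCO[C@H:2]1[CH2:3][C:4](OC)=[N:1]1>>CCO/[CH:2]=[N:1]/[C:4](OC)=[CH2:3]`. C3-C2 breaks, and the four-membered ring of N1, C2, C3 and C4 opens. C3-C4 rises to a double bond, N1-C2 rises to a double bond, and C4-N1 drops to a single bond. No bond forms between atoms that are unconnected in the ring. No atom enters or leaves, and no hydrogen moves: C2 keeps its one hydrogen and C3 keeps two as a methylene end. The ethoxy group stays on C2 and the methoxy group stays on C4. The stereocentre at C2 is gone in the open chain as drawn, where C2 carries a double bond to N1. The step drawn here, read from left to right, is a four-electron ring opening of a 1-azetine.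

The saddle point of this step and the minima on both sides were optimised at B3LYP-D3(BJ)/def2-SVP in the gas phase. Every other level named below is a single point on those same geometries. Three questions stand open. How high is the barrier at the level of the geometry? What barrier does each of the other levels give for this one saddle point? And what reaction energy belongs to each level?

Unless something else is named, an energy here is an electronic energy at B3LYP-D3(BJ)/def2-SVP in the gas phase, and a barrier is counted from the reactant at its lowest located minimum. For the step as drawn, the calculation finds a 23.3 kcal/mol barrier in electronic energy above the reactant at its lowest located minimum at B3LYP-D3(BJ)/def2-SVP in the gas phase. Next comes a 24.4 kcal/mol barrier in electronic energy above the reactant at its lowest located minimum at B3LYP/def2-SVP//B3LYP-D3(BJ)/def2-SVP in the gas phase. The same structures also carry energies from two further levels. One of them yields a 27.8 kcal/mol barrier in electronic energy above the reactant at its lowest located minimum at M06-2X/6-311+G(d,p)//B3LYP-D3(BJ)/def2-SVP in the gas phase. The other yields a 28.6 kcal/mol barrier in electronic energy above the reactant at its lowest located minimum at ωB97X-D/6-311+G(d,p)//B3LYP-D3(BJ)/def2-SVP in the gas phase.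

Now the energy of the whole step, from the ring to the open chain. The step has a reaction energy in electronic energy between the separate, relaxed molecules of the two sides at B3LYP-D3(BJ)/def2-SVP in the gas phase that comes to -10.9 kcal/mol. Beside it stands a reaction energy in electronic energy between the separate, relaxed molecules of the two sides at B3LYP/def2-SVP//B3LYP-D3(BJ)/def2-SVP in the gas phase that comes to -10.6 kcal/mol. The third entry is a reaction energy in electronic energy between the separate, relaxed molecules of the two sides at M06-2X/6-311+G(d,p)//B3LYP-D3(BJ)/def2-SVP in the gas phase that comes to -6.1 kcal/mol. The fourth is a reaction energy in electronic energy between the separate, relaxed molecules of the two sides at ωB97X-D/6-311+G(d,p)//B3LYP-D3(BJ)/def2-SVP in the gas phase that comes to -4.0 kcal/mol.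

The differences between the barriers come in the same order of levels. At B3LYP-D3(BJ)/def2-SVP, in electronic energy, the D3(BJ) dispersion term lowers the barrier, counted from the reactant at its lowest located minimum, by 1.1 kcal/mol. Set against B3LYP-D3(BJ)/def2-SVP, M06-2X/6-311+G(d,p)//B3LYP-D3(BJ)/def2-SVP raises the barrier, counted from the reactant at its lowest located minimum, by 4.5 kcal/mol, both in electronic energy in the gas phase. Set against B3LYP-D3(BJ)/def2-SVP, ωB97X-D/6-311+G(d,p)//B3LYP-D3(BJ)/def2-SVP raises the barrier, counted from the reactant at its lowest located minimum, by 5.3 kcal/mol, both in electronic energy in the gas phase.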